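`C=C/[CH:1]=[CH:6]\[CH:8]=[CH:9]/[CH2:7]CO>>C=C[CH2:1]/[CH:6]=[CH:8]\[CH:9]=[CH:7]\CO`

`C=C/[CH:1]=[CH:6]\[CH:8]=[CH:9]/[CH2:7]c1ccoc1>>C=C[CH2:1]/[CH:6]=[CH:8]\[CH:9]=[CH:7]\c1ccoc1`

Each of the two reactions drawn here, read from left to right, is a [1,5]-sigmatropic hydrogen shift.

The hydroxymethyl member and the 3-furyl member share one backbone: an open chain of seven carbons with three double bonds, alternating with single bonds. A vinyl group stands on C1, C1 is double-bonded to C6, C6 is joined to C8, C8 is double-bonded to C9, and C9 is joined to C7, a saturated carbon that carries H7, a second hydrogen and the varied group. In both members the bond H7-C7 breaks and the bond H7-C1 forms, so H7 passes from one end of the five-carbon stretch C7, C9, C8, C6, C1 to the other. C7-C9 and C8-C6 rise to double bonds; C9-C8 and C6-C1 drop to single bonds. The one group that is changed sits directly on C7, the atom that gives up H7. In the hydroxymethyl member it is a carbon bearing a hydroxyl group, which makes the reactant an alcohol. In the 3-furyl member it is a five-membered furan ring, attached through a ring carbon. Each product has a diene running C6, C8, C9, C7, with the changed group on C7, and C1 is a saturated carbon between that diene and the untouched vinyl group.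

One set of geometries, from B3LYP-D3(BJ)/def2-SVP, serves both levels; both members' barriers are counted from the reactant at its lowest located minimum; no lower barrier is named where the two lie within 1.0 kcal/mol; every barrier below is an electronic energy in the gas phase.

At B3LYP-D3(BJ)/def2-SVP the calculation gives 43.0 kcal/mol for the hydroxymethyl member and 36.4 kcal/mol for the 3-furyl member; between the two lies a gap of 6.6 kcal/mol, the 3-furyl member being the lower.

At ωB97M-V/def2-TZVP, the hydroxymethyl member has a barrier of 44.8 kcal/mol and the 3-furyl member one of 39.6 kcal/mol: the two lie 5.2 kcal/mol apart, and the 3-furyl member has the lower barrier.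

With the change of level the hydroxymethyl member's barrier moves by +1.8 kcal/mol and the 3-furyl member's by +3.2 kcal/mol; the 3-furyl member's barrier less the hydroxymethyl member's makes a gap of -6.6 kcal/mol before the change and of -5.2 kcal/mol after, a move of 1.4 kcal/mol.

For the 243 pairs counted in this class, which 139 reactions make up, barriers move by 2.5 kcal/mol in the median, gaps by 0.6 kcal/mol, each taken without its sign; in eight of ten pairs the gap moves by 1.0 kcal/mol at most; the order that is called at B3LYP-D3(BJ)/def2-SVP, in 113 pairs, stands at ωB97M-V/def2-TZVP in 89, is turned round in none and is too close to call in 24; the class's count takes in this pair too.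

For a further pair of this class, take the gap at B3LYP-D3(BJ)/def2-SVP as the estimate of the gap at ωB97M-V/def2-TZVP, usually to within 1.0 kcal/mol; a single barrier is another matter: its median move, 2.5 kcal/mol, is at least twice the gap's, 0.6 kcal/mol; none of these numbers says how accurate either level is.

Here the gap moves by 1.4 kcal/mol, which is beyond the allowance of 1.0 kcal/mol; the pair's order holds: the 3-furyl member has the lower barrier at B3LYP-D3(BJ)/def2-SVP and at ωB97M-V/def2-TZVP.

How often such an estimate holds was counted on some computed cases of the class; for further cases it may hold less often.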